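Which number do I give when someone asks for the barrier of this step?

Begin with the ring of atoms in which the bonds change, and read it off the reaction as drawn: `C1CO[B:3]([CH2:7][C:2]#[CH:5])O1.FC(F)C[CH:1]=[O:8]>>FC(F)C[C@H:1]([CH:5]=[C:2]=[CH2:7])[O:8][B:3]1OCCO1`. Going round, the ring at the transition state holds C1, O8, B3, C7, C2 and C5, six atoms in all. C1-C5 forms and B3-O8 forms, while C7-B3 breaks. C2-C7 rises to a double bond and O8-C1 drops to a single bond. C5-C2 is triple on the left and double on the right. The step drawn here, read from left to right, is a propargylboration of an aldehyde, in which the far end of the triple bond takes the carbonyl carbon over a ring of six.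

This path has one saddle point, and your question opens into three others. How high does that saddle point stand? In which kind of energy? Counted from where? Each choice brings a number of its own, and all of them are correct.

We need a convention to begin with: unless the sentence names something else, read every energy as electronic energy at ωB97M-V/def2-TZVP on geometries from B3LYP-D3(BJ)/def2-SVP in the gas phase and every barrier as measured from the separated molecules. On that convention, the step has a barrier that comes to 6.6 kcal/mol above the separated molecules, in electronic energy at ωB97M-V/def2-TZVP//B3LYP-D3(BJ)/def2-SVP in the gas phase.

Now walk through the kinds of energy, one at a time, keeping the zero where it is. Next in line stands a barrier that comes to 8.2 kcal/mol above the separated molecules, in electronic energy with zero-point energy at ωB97M-V/def2-TZVP//B3LYP-D3(BJ)/def2-SVP in the gas phase. Then comes a barrier that comes to 6.9 kcal/mol above the separated molecules, in enthalpy at ωB97M-V/def2-TZVP//B3LYP-D3(BJ)/def2-SVP in the gas phase. The step to free energy brings a barrier that comes to 24.1 kcal/mol above the separated molecules, in free energy (harmonic, 1 atm) at ωB97M-V/def2-TZVP//B3LYP-D3(BJ)/def2-SVP in the gas phase. A different treatment of the low modes gives a barrier that comes to 23.5 kcal/mol above the separated molecules, in free energy (low modes after Grimme, 1 atm) at ωB97M-V/def2-TZVP//B3LYP-D3(BJ)/def2-SVP in the gas phase.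

One choice remains. For dissolved molecules, the standard state of a free energy is the reference concentration at which every species is taken to be present. Changing the reference gives a barrier that comes to 22.2 kcal/mol above the separated molecules, in free energy (harmonic, 1 M) at ωB97M-V/def2-TZVP//B3LYP-D3(BJ)/def2-SVP in the gas phase. The final entry in this chain is a barrier that comes to 21.6 kcal/mol above the separated molecules, in free energy (low modes after Grimme, 1 M) at ωB97M-V/def2-TZVP//B3LYP-D3(BJ)/def2-SVP in the gas phase.

Now for the zero itself. With two partners in play, the calculation places a barrier that comes to 16.0 kcal/mol above the complex of the two partners, in electronic energy at ωB97M-V/def2-TZVP//B3LYP-D3(BJ)/def2-SVP in the gas phase. The free-energy count from the same complex comes out as a barrier that comes to 18.5 kcal/mol above the complex of the two partners, in free energy (low modes after Grimme, 1 M) at ωB97M-V/def2-TZVP//B3LYP-D3(BJ)/def2-SVP in the gas phase.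

Where does the step lead? The path ends with a reaction energy of -32.6 kcal/mol between the minima at the two ends of the path, in electronic energy at ωB97M-V/def2-TZVP//B3LYP-D3(BJ)/def2-SVP in the gas phase. The same path also carries a reaction energy of -34.5 kcal/mol between the minima at the two ends of the path, in electronic energy at B3LYP-D3(BJ)/def2-SVP in the gas phase.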